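What has to be made and what has to be broken is read from the drawn step, `CC(=O)N[c:3]1o[cH:8][cH:4][cH:7]1.COC(=O)OC[CH:9]=[O:6]>>COC(=O)OC[C@H:9]1[C@@H:8]2O[C@@:3](NC(C)=O)([CH:7]=[CH:4]2)[O:6]1`. C8-C9 forms and C3-O6 forms. C9-O6 drops to a single bond, C8-C4 drops to a single bond, C7-C3 drops to a single bond, and C4-C7 rises to a double bond. No bond breaks as drawn. C3 carries the amide nitrogen in the five-membered ring, and C9 with O6 is the aldehyde group of the other molecule.

As drawn, from left to right, this step is a hetero-Diels-Alder reaction of a diene with a heterodienophile.

What has to be known about the structures? The calculation locates an endo saddle point, where the reacting atoms form a ring of six atoms. That saddle point and the minima on both sides were optimised at B3LYP-D3(BJ)/def2-SVP, and every other level here is a single point on those geometries.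

A sceptic will not accept one barrier from one level. How far does the number differ from level to level, and in which direction? Does the reaction energy keep its sign?

For the energies, the level is B3LYP-D3(BJ)/def2-SVP in the gas phase, the energies are given in electronic energy and a barrier is counted from the separated molecules, unless something else is named. The opening single point answers the question of direction: going from B3LYP-D3(BJ)/def2-SVP to M06-2X/6-311+G(d,p)//B3LYP-D3(BJ)/def2-SVP, in electronic energy in the gas phase, raises the barrier, counted from the separated molecules, by 2.7 kcal/mol. The next single point stands on the same structures: going from B3LYP-D3(BJ)/def2-SVP to ωB97X-D/6-311+G(d,p)//B3LYP-D3(BJ)/def2-SVP, in electronic energy in the gas phase, raises the barrier, counted from the separated molecules, by 2.7 kcal/mol. One further basis set completes the series: going from B3LYP-D3(BJ)/def2-SVP to ωB97X-D/def2-TZVP//B3LYP-D3(BJ)/def2-SVP, in electronic energy in the gas phase, raises the barrier, counted from the separated molecules, by 4.6 kcal/mol.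

Those are differences, and a careful reader also wants the values in the same order. The starting value is a 12.6 kcal/mol barrier in electronic energy above the separated molecules at B3LYP-D3(BJ)/def2-SVP in the gas phase. Next stands a 15.3 kcal/mol barrier in electronic energy above the separated molecules at M06-2X/6-311+G(d,p)//B3LYP-D3(BJ)/def2-SVP in the gas phase. The third value is a 15.3 kcal/mol barrier in electronic energy above the separated molecules at ωB97X-D/6-311+G(d,p)//B3LYP-D3(BJ)/def2-SVP in the gas phase. The series closes with a 17.2 kcal/mol barrier in electronic energy above the separated molecules at ωB97X-D/def2-TZVP//B3LYP-D3(BJ)/def2-SVP in the gas phase.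

That leaves the two ends of the step, the furnished answer to the question of sign. The calculation starts here with a 0.3 kcal/mol reaction energy in electronic energy between the separate, relaxed molecules of the two sides at B3LYP-D3(BJ)/def2-SVP in the gas phase. Next stands a -3.0 kcal/mol reaction energy in electronic energy between the separate, relaxed molecules of the two sides at M06-2X/6-311+G(d,p)//B3LYP-D3(BJ)/def2-SVP in the gas phase. The third entry is a -1.4 kcal/mol reaction energy in electronic energy between the separate, relaxed molecules of the two sides at ωB97X-D/6-311+G(d,p)//B3LYP-D3(BJ)/def2-SVP in the gas phase. The fourth is a 0.3 kcal/mol reaction energy in electronic energy between the separate, relaxed molecules of the two sides at ωB97X-D/def2-TZVP//B3LYP-D3(BJ)/def2-SVP in the gas phase. Outside that comparison, ωB97M-V/def2-TZVP, which benchmarks usually find more accurate, gives this step a reaction energy of -4.3 kcal/mol on the same geometries. In electronic energy the step is therefore downhill, not uphill.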